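`CC[C:8](CC)([CH2:2]C(C)=O)[Se@@:7](C)=[O:1]`

Take the bonds H2-O1, H2-C2 and C8-Se7 in `CC[C:8](CC)([CH2:2]C(C)=O)[Se@@:7](C)=[O:1]>>CC[C:8](CC)=[CH:2]C(C)=O.C[Se:7][OH:1]`: which of them are made and which are broken? As drawn, from left to right, this step is a selenoxide syn elimination.

What sits at the reacting atoms? In `CC[C:8](CC)([CH2:2]C(C)=O)[Se@@:7](C)=[O:1]`, C8 bears two ethyl groups, C2 and Se7, and carries no hydrogen. C2 is a methylene carbon joined to C8 and to an acetyl group, and H2 is one of its two hydrogens. Se7 bears a methyl group, C8 and O1, with O1 drawn on a double bond.

Which way does each bond go? One bond forms and two break. H2-O1 is the new bond, H2-C2 breaks and C8-Se7 breaks.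

What comes out? Two molecules do. C2-C8 rises to a double bond in `CC[C:8](=[CH:2]C(C)=O)CC`, where C8 now bears its two ethyl groups and C2 bears the acetyl group and a single hydrogen. In `C[Se:7][OH:1]`, selenium bears the methyl group and a hydroxyl group made of O1 and the former H2, on a selenium-oxygen bond drawn single.

Barriers from the reactant at its lowest located minimum, in electronic energy, in the gas phase, on geometries optimised at B3LYP-D3(BJ)/def2-SVP. From B3LYP-D3(BJ)/def2-SVP to ωB97M-V/def2-TZVP this step's barrier goes from 11.8 kcal/mol to 18.2 kcal/mol: by +6.4 kcal/mol. In its class 151 steps are computed alike, median move +7.8 kcal/mol; eight of ten moves range from +6.2 kcal/mol to +9.4 kcal/mol: this step lies inside that span. For a next step computed alike expect the barrier at ωB97M-V/def2-TZVP within 1.6 kcal/mol of its barrier at B3LYP-D3(BJ)/def2-SVP plus the class's median: in eight of ten cases or more a counted step stayed within the allowance. By themselves this step's two barriers differ by 6.4 kcal/mol; with the median added the sum reads 19.6 kcal/mol and misses by 1.4 kcal/mol: within the allowance. This step is one of the 151 steps counted.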